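The bonds to watch all sit in this one step: `[Rh+2:5]<-1<-2<-3<-4(<-[cH]5[cH-]1[cH]2[cH]3[cH]54)([O:4]C(C)=[O:6])<-[n:2]1c(-c2scc[cH:3]2)ccc2c1CCC(=C2Cl)Cn1nnc(c1)C1CC1>>[Rh+2:5]<-1<-2<-3<-4<-5([c:3]6c(-c7ccc8c(CCC(Cn9cc(C%10CC%10)nn9)=C8Cl)[n:2]57)scc6)(<-[O:4]=C([OH:6])C)<-[cH]5[cH]1[cH]2[cH]4[cH-]35`. In the drawing Rh5-C3 and H3-O6 form while C3-H3 breaks. The drawing shows a metalation of an aromatic carbon by rhodium, with the proton passed to a bound carboxylate. At the start Rh5 carries cyclopentadienyl and acetate. The energies and geometries are those of a neural network potential, OrbMol v2.

Now read the rest of the drawing. The pyridine nitrogen N2 also sits on the metal, and the thiophene ring on its neighbouring carbon carries C3. Acetate reaches the metal through O4, with O6 as its other oxygen. In the end form the cyclopentadienyl ring is still on the metal, N2 and C3 both hold it, and acetic acid hangs on through O4. The chlorinated ring, the triazole and the cyclopropyl group stay out at the far end of the ligand.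

The drawing leaves some questions open. Is C3 already against the metal before anything happens? At the start C3 touches Rh5, although the drawing gives no bond. What charge does the whole complex carry? The whole is a singly charged cation, computed without a counterion.

How far does the metal get toward C3? At the saddle point Rh5-C3 is 2.18 Å; it is 2.47 Å in the reactant form and 2.02 Å in the product form. Where is the moving hydrogen along the way? In the reactant form C3-H3 is 1.08 Å, at the transition state 1.28 Å. At the transition state H3-O6 is 1.37 Å, in the product form 0.98 Å. Along what line does it travel? At the transition state the angle C3-H3-O6 comes to 172°. How do the other ties on the metal behave? In the reactant form Rh5-N2 is 2.08 Å, at the saddle point 2.12 Å, in the product form 2.12 Å. Rh5-O4 is 2.03 Å in the reactant form, 2.07 Å at the transition state and 2.14 Å in the product form. What do the angles at the metal look like? The angle O4-Rh5-C3 measures 98° in the transition state. The angle N2-Rh5-C3 runs from 79° in the transition structure to 79° in the product form.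

Then the energies. OrbMol v2 approximates ωB97M-V/def2-TZVPD; a small network trained at this level on like steps corrected the electronic energies. The electronic energies contain no zero-point energy, while a hydrogen moves in this step. Barriers start from the starting form, as gas-phase electronic energy. From there the step takes a climb of 6.0 kcal/mol to the saddle point. A single initial conformer underlies the barrier. The barrier is counted from the form with one free carboxylate arm, not from the chelate. The step ends 12.2 kcal/mol below its start.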